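Which bonds change in `C[C:6](=O)[O:3]/[CH:5]=[CH:8]\[CH:2]=[N:1]\c1ccc(C#N)cc1>>C[C:6](=O)[N:1](c1ccc(C#N)cc1)/[CH:2]=[CH:8]\[CH:5]=[O:3]`, and what barrier does this step have?

N1-C6 has to form and O3-C6 has to break. As drawn, from left to right, this step is a 1,5-shift of an acyl group from oxygen to nitrogen.

The reactant is an open chain with an acetate at one end and an imine at the other. C6 is the carbonyl carbon of the acetyl group: it bears a methyl group and a doubly bonded oxygen, and its remaining single bond runs to O3. O3 is the ester oxygen, joined to C6 and to the vinylic carbon C5. C5 is doubly bonded to C8, and O3 and C2 stand cis across that double bond. C8 is joined by a single bond to C2, and C2 carries the double bond to N1. Each of C5, C8 and C2 bears one hydrogen. N1 is the imine nitrogen, and it bears the para-cyanophenyl group, a benzene ring with the cyano group para to N1. The chain from O3 to N1 runs through C5, C8 and C2, five atoms counted with both ends, and C6 stands outside it.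

The bonds of that chain change in the same step: C2-C8 rises to a double bond, C5-O3 rises to a double bond, N1-C2 drops to a single bond and C8-C5 drops to a single bond. The product is an amide at N1, which now bears C6, C2 and the para-cyanophenyl group, all by single bonds. O3 is now the aldehyde oxygen on C5, and N1 and C5 stand cis across the double bond between C2 and C8.

Electronic energies in the gas phase, barriers from the reactant at its lowest located minimum; both levels on geometries from B3LYP-D3(BJ)/def2-SVP. From M06-2X/def2-TZVP to ωB97M-V/def2-TZVP this step's barrier goes from 18.8 kcal/mol to 17.0 kcal/mol: by -1.8 kcal/mol. Its class, 96 steps computed alike, has a median of -0.8 kcal/mol for that change, with eight of ten from -1.8 kcal/mol to -0.5 kcal/mol: this step lies at the lower edge of that span. Add the class's median to a barrier at M06-2X/def2-TZVP: in eight of ten or more of these steps the sum lay within 1.0 kcal/mol of the barrier at ωB97M-V/def2-TZVP; on a next step of the class allow for as much. This step's own sum, 18.0 kcal/mol, misses its barrier at ωB97M-V/def2-TZVP by 1.0 kcal/mol: within the allowance; taken as it is, the barrier at M06-2X/def2-TZVP misses that at ωB97M-V/def2-TZVP by 1.8 kcal/mol; this step is itself among the 96 steps counted.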